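`F[C@@H:6]1[CH2:2][C@H:5]2[CH:1]=[CH:4][C@@H:11]1[CH:9]=[CH:8]2>>F[CH:6]=[CH2:2].[cH:5]1[cH:1][cH:4][cH:11][cH:9][cH:8]1`

`N#CC[C@@H:6]1[CH2:2][C@H:5]2[CH:1]=[CH:4][C@@H:11]1[CH:9]=[CH:8]2>>N#CC[CH:6]=[CH2:2].[cH:5]1[cH:1][cH:4][cH:11][cH:9][cH:8]1`

Read from left to right, both reactions drawn here are of one class: each is a retro-Diels-Alder loss of an alkene from a bicyclooctadiene to an arene.

The two structures differ in one group, the substituent on C6: a fluorine atom in the fluoro member, and in the cyanomethyl member a cyanomethyl group attached through its methylene carbon. Each reactant is a bicyclic diene with C5 and C11 as bridgeheads, joined by three two-carbon bridges. The bridges C1-C4 and C9-C8 each carry a double bond as drawn, and the bridge C2-C6 is saturated, with C2 a methylene carbon and C6 the carbon bearing the group. The bond changes are the same in both reactions. C5-C2 and C11-C6 break, and no bond forms between atoms that were apart. C6-C2 rises to a double bond. C5-C1, C5-C8, C4-C11 and C11-C9 gain double-bond character, and the six atoms C5, C1, C4, C11, C9 and C8 stay joined as one ring. The changed group sits directly on a reacting atom: C6 is one end of the breaking bond C11-C6 and one end of the new double bond. The products are benzene, the same in both, and an alkene that keeps the group on C6: fluoroethene from the fluoro member, allyl cyanide from the cyanomethyl member.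

Two barriers that lie 1.0 kcal/mol or less apart count as too close to call; each structure is the one optimised at B3LYP-D3(BJ)/def2-SVP, whatever the level of its energy; a barrier means, for both members, the height above the reactant at its lowest located minimum; the barriers are given in electronic energy, in the gas phase. The fluoro member comes to a barrier of 35.9 kcal/mol at M06-2X/def2-TZVP, the cyanomethyl member to one of 32.5 kcal/mol; between the two lies a gap of 3.4 kcal/mol, the cyanomethyl member being the lower. At ωB97M-V/def2-TZVP, the fluoro member has a barrier of 39.0 kcal/mol and the cyanomethyl member one of 35.6 kcal/mol: the two lie 3.4 kcal/mol apart, and the cyanomethyl member has the lower barrier. Between M06-2X/def2-TZVP and ωB97M-V/def2-TZVP the two barriers move by +3.1 kcal/mol (the fluoro member) and +3.1 kcal/mol (the cyanomethyl member); the gap, the cyanomethyl member's barrier less the fluoro member's, stays at -3.4 kcal/mol: unchanged to the tenth. For the 130 pairs counted in this class, which 110 reactions make up, a barrier's move has a median size of 3.2 kcal/mol, a gap's move one of 0.1 kcal/mol, and eight of ten gaps move by no more than 0.3 kcal/mol; 61 of the pairs have a gap that is called at M06-2X/def2-TZVP: at ωB97M-V/def2-TZVP the order is kept in 58 of these, turned round in none and too close to call in 3; this pair is among those counted. If a further pair of this class is in question, the gap at M06-2X/def2-TZVP carries over to ωB97M-V/def2-TZVP as it is, within 0.3 kcal/mol in eight cases of ten; a single barrier is another matter: its median move, 3.2 kcal/mol, is at least twice the gap's, 0.1 kcal/mol; these numbers leave aside how near either level comes to the truth. This pair's gap moves by 0.0 kcal/mol, within the allowance of 0.3 kcal/mol; the order of the two holds, with the cyanomethyl member the lower at M06-2X/def2-TZVP as at ωB97M-V/def2-TZVP.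

How often such an estimate holds was counted on some computed cases of the class; for further cases it may hold less often.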